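Bonds to make and break, straight off the labels: `O=C(c1cccc[c:1]1-[c:9]1[n:7][o:4][c:8](=O)[o:5]1)C(F)(F)F>>O=C(c1cccc[c:1]1[N:7]=[C:9]=[O:5])C(F)(F)F.O=[C:8]=[O:4]`. The step drawn here, read from left to right, is a loss of carbon dioxide from a dioxazolone to an isocyanate (the Lossen type). There is one bond to make, C1-N7, and three to break: C1-C9, N7-O4 and C8-O5. The reactant is a single neutral molecule with no formal charges anywhere. It has a benzene ring with two substituents on neighbouring ring carbons. C1 carries the dioxazolone through C1-C9, and the ring carbon next to C1 carries a ketone that also bears a trifluoromethyl group. The ketone carbon and its oxygen have no labels, and none of their bonds change. The same goes for the three fluorines and the four ring hydrogens. The dioxazolone is a five-membered ring, running C9, N7, O4, C8, O5 and back to C9. C9 is the ring carbon that bears the benzene ring, and its ring neighbours are N7 and O5. C8 is bonded to both ring oxygens, O4 and O5, and bears a carbonyl oxygen outside the ring. N7 has no substituent of its own: its partners are C9 and O4. Two molecules come out. One is the isocyanate: C1 now bears N7 through the new C1-N7 bond, C9 bears only N7 and O5, and C9-O5 rises to a double bond. The ketone stays on the neighbouring ring carbon. The other is carbon dioxide, made of C8 and its two remaining oxygens, where O4-C8 rises to a double bond. Both barriers are electronic energies in the gas phase, counted from the reactant at its lowest located minimum, on geometries from B3LYP-D3(BJ)/def2-SVP. This step's barrier reads 46.8 kcal/mol at M06-2X/def2-TZVP and 42.5 kcal/mol at ωB97M-V/def2-TZVP, a move by -4.3 kcal/mol. The 132 steps of its class computed alike show -4.2 kcal/mol in the median for that change, eight of ten between -4.8 kcal/mol and -3.6 kcal/mol: this step lies inside that span. What to allow for on a next step of this class computed alike: 0.6 kcal/mol around the barrier at M06-2X/def2-TZVP with the class's median added, as in eight of ten or more of these steps. For this step the sum is 42.6 kcal/mol and the barrier at ωB97M-V/def2-TZVP 42.5 kcal/mol: 0.1 kcal/mol apart, within the allowance.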